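`C[C:1](C(F)(F)F)=[CH2:8].O=[N+]([O-])c1cccc([C:3](=[O:6])[O:9][OH:5])c1>>C[C@@:1]1(C(F)(F)F)[CH2:8][O:5]1.O=[N+]([O-])c1cccc([C:3]([OH:6])=[O:9])c1`

`C[C:1](C)=[CH2:8].O=[N+]([O-])c1cccc([C:3](=[O:6])[O:9][OH:5])c1>>C[C:1]1(C)[CH2:8][O:5]1.O=[N+]([O-])c1cccc([C:3]([OH:6])=[O:9])c1`

One class holds both reactions shown: taken from left to right as drawn, either one is an epoxidation of an alkene by a peracid (the Prilezhaev reaction).

The peracid on the left-hand side is the same in both reactions, as is the carboxylic acid on the right-hand side, and the same named atoms take part in the bond changes. In the peracid, C3 carries a double bond to O6 and a single bond to O9; O9 is bonded to O5, and O5 bears H5. Its partner is an alkene, with a methylene end C8 double-bonded to C1. Each right-hand side holds an epoxide, a ring of three atoms, beside the carboxylic acid. The ring consists of C1, C8 and O5, and the acid carries the former H5 on O6.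

Three bonds are new: C8-O5 and C1-O5 close the ring, and H5-O6 forms on the acid. Two are lost: O5-H5 breaks, and O5-O9 breaks. C8-C1 drops to a single bond, C3-O6 drops to a single bond, and O9-C3 rises to a double bond.

In the trifluoromethyl member, C1 bears a methyl group and a trifluoromethyl group; in the methyl member, C1 bears two methyl groups. The changed group is therefore trifluoromethyl in one member and methyl in the other. It stands directly on C1, an atom whose bonds change: on an alkene carbon on the left-hand side, and on a ring carbon on the right-hand side.

At neither level is a structure relaxed again: reactants and products stand as optimised at B3LYP-D3(BJ)/def2-SVP; a difference of 1.0 kcal/mol or less is too close to call; above that, the lower reaction energy is the more negative or less positive one; both reaction energies are defined alike: the difference between the separate, relaxed molecules of the two sides, with the left-hand side subtracted; neither the kind of energy nor the medium changes: each number is an electronic reaction energy in the gas phase.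

The trifluoromethyl member's reaction energy at B3LYP-D3(BJ)/def2-SVP amounts to -49.8 kcal/mol, the methyl member's to -50.9 kcal/mol, so that the methyl member lies 1.1 kcal/mol lower.

The trifluoromethyl member has a reaction energy of -46.5 kcal/mol at B3LYP-D3(BJ)/def2-TZVP, the methyl member one of -48.1 kcal/mol: a difference of 1.6 kcal/mol, and the methyl member lies lower.

Subtracting the trifluoromethyl member's reaction energy from the methyl member's gives the energy of a formal exchange: the methyl member's reaction forwards, the trifluoromethyl member's backwards.

The step from B3LYP-D3(BJ)/def2-SVP to B3LYP-D3(BJ)/def2-TZVP changes the reaction energy of the trifluoromethyl member by +3.3 kcal/mol and that of the methyl member by +2.8 kcal/mol: the difference goes from -1.1 kcal/mol to -1.6 kcal/mol, a change of 0.5 kcal/mol.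

For 570 pairs from 412 reactions of the class, by size, reaction energies shift by 2.9 kcal/mol in the median and differences change by 0.2 kcal/mol; eight in ten differences change by no more than 0.5 kcal/mol; 314 pairs can be ranked at B3LYP-D3(BJ)/def2-SVP, and at B3LYP-D3(BJ)/def2-TZVP the ranking is unchanged in 302, reversed in none and lost, as too close, in 12; this pair was itself counted.

Looking ahead to the next pair of this class, the difference at B3LYP-D3(BJ)/def2-SVP is kept as the estimate at B3LYP-D3(BJ)/def2-TZVP, with 0.5 kcal/mol either way covering eight cases out of ten; of the 314 ranked pairs the ranking survives in 302; one reaction energy alone shifts by 2.9 kcal/mol in the median, at least double the 0.2 kcal/mol of a difference; the 0.5 kcal/mol reflects how the differences scatter, not how accurate either level is.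

Carried over unchanged, this pair's difference would be off by 0.5 kcal/mol, within the 0.5 kcal/mol allowed; the methyl member stays the lower member, at B3LYP-D3(BJ)/def2-SVP and at B3LYP-D3(BJ)/def2-TZVP.

How often such an estimate holds was counted on some computed cases of the class; for further cases it may hold less often.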